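Reactant end of the path, every bond still as drawn: `CN1[CH2:8][CH:2]=[C:4](C(C)(C)C)[CH2:5]1>>Cn1[cH:8][cH:2][c:4](C(C)(C)C)[cH:5]1.[H][H]`. As drawn, from left to right, this step is a loss of dihydrogen from a five-membered ring (a 1,4-elimination across the ring).

Reading the reactant, `CN1[CH2:8][CH:2]=[C:4](C(C)(C)C)[CH2:5]1`, atom by atom: a five-membered ring of one nitrogen and four carbons, neutral, with no formal charges anywhere. Going round from the nitrogen, the ring runs C8, C2, C4, C5 and back to the nitrogen. The nitrogen bears a methyl group. C8 and C5 are the two ring carbons bonded to that nitrogen, and each is a methylene carbon with two hydrogens: H8 is one of the pair on C8, H5 one of the pair on C5. C2 and C4 are joined by the one double bond of the ring. C2 carries one hydrogen. C4 carries a tert-butyl group and no hydrogen.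

Note that the two sides of the ring differ as drawn. The tert-butyl group stands on C4, directly next to C5, while the neighbour of C8 is C2, which bears a hydrogen. So the two named hydrogens start from carbons with different surroundings, though both of these carbons are bonded to the same nitrogen.

The products are the pyrrole `Cn1[cH:8][cH:2][c:4](C(C)(C)C)[cH:5]1` and dihydrogen, `[H][H]`. The methyl group stays on the nitrogen and the tert-butyl group stays on C4. C8 and C5 each keep one hydrogen. The nitrogen stays bonded to C8, C5 and its methyl carbon throughout.

Now the bond changes as drawn. H8-C8 breaks. C5-H5 breaks. H8-H5 forms, a new bond between two hydrogens that started on two different carbons. Three carbon-carbon bonds of the ring change order as well. C8-C2 gains double-bond character. C4-C5 gains double-bond character. C2-C4 drops to a single bond. Writing the pyrrole with alternating bonds, the one double bond of the reactant thus gives way to two, one at each end of the four-carbon stretch. All six changes belong to this one step.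

How far have H8-H5, H8-C8 and C5-H5 come at the saddle point, and where does that stand among steps of the same class?

At B3LYP-D3(BJ)/def2-SVP in the gas phase: electronic energies, counted from the minimum at the reactant end of the path; a bond's progress is the share made of its change in Wiberg bond order between the path's two ends. 45.6 kcal/mol up to the saddle point, +3.8 kcal/mol from end to end of the path. At the saddle point H8-H5 measures 1.11 Å (bond order 0.40), H8-C8 measures 1.51 Å (bond order 0.48) and C5-H5 measures 1.50 Å (bond order 0.48). At the saddle point the three forming and breaking bonds have come 45% of their way on the mean; its class, 128 steps computed alike, has a median of 47%, with eight of ten from 45% to 55%: this step lies at the lower edge of that span, within a point of its end. Cut in two at their median reaction energy, +10.1 kcal/mol, these steps part so: the less uphill half has its saddle points at a median of 45%, the other half at 48%: in this class the bonds have come less far at the saddle points of the less uphill steps; this step is of the less uphill half. Beside two other classes computed alike, from the most downhill on, each with its median reaction energy and the median of how far the bonds have come at its saddle points: a 1,3-dipolar cycloaddition of a nitrile imine to an alkyne, 149 steps: -107.9 kcal/mol, 15%; a [3,3]-sigmatropic rearrangement of an allylic imidate to an amide (the Overman type), 90 steps: -19.1 kcal/mol, 45%; this step's class, 128 steps: +10.1 kcal/mol, 47%. In this step's class the bonds have come within 8 points of the class's median in eight of ten or more of the steps: so much to allow for on a next step of the class; less far the less uphill that next step is.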